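Start with what sits on the reacting atoms. In the nitrile sulfide, `CCC[C:1]#[N+:6][S-:8]`, C1 carries a straight propyl chain and is triple-bonded to N6. N6 carries the formal plus charge and is joined to S8, which carries the formal minus charge and has no other neighbour. In the alkene, `[CH2:3]=[CH:5]c1ccco1`, the double bond runs between C5 and C3. C5 carries one hydrogen and the furan ring, attached through the ring carbon next to the ring oxygen. C3 is the bare methylene end, with two hydrogens and no other substituent.

Drawn with labels, the step is `CCC[C:1]#[N+:6][S-:8].c1coc([CH:5]=[CH2:3])c1>>CCC[C:1]1=[N:6][S:8][C@@H:5](c2ccco2)[CH2:3]1`. As drawn, from left to right, this step is a 1,3-dipolar cycloaddition of a nitrile sulfide to an alkene.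

Comparing the two sides atom by atom: C1-C3 forms, and S8-C5 forms. Two bonds form and none breaks as drawn. C3-C5 drops to a single bond. C1-N6 is drawn triple on the left and double on the right. The formal charges on N6 and S8 are gone in the drawn product. The product as drawn has a five-membered ring holding one nitrogen and one sulfur, bonded to each other. The propyl chain stays on C1, the furan ring stays on C5, and C5 is drawn with a defined configuration.

For everything that comes next, barriers are counted from the complex of the two partners; unless something else is named they are given in electronic energy, in the gas phase, at B3LYP-D3(BJ)/def2-SVP. The bond orders are of Wiberg's kind, in the IAO basis and the charges are IAO charges.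

Where does the transition state lie? The transition state comes at 27% of the stretch of the path in which the bonds change. Judged by how far the bond changes have come, the transition state is early. Now C1-C3 and S8-C5 at the saddle: at 27% of the stretch of the path in which the bonds change the electronic energy at B3LYP-D3(BJ)/def2-SVP in the gas phase is 12.7 kcal/mol above the complex of the two partners, with C1-C3 at 2.17 Å (bond order 0.31), S8-C5 at 2.95 Å (0.19). The climb to that point is a barrier of 12.7 kcal/mol in electronic energy above the complex of the two partners at B3LYP-D3(BJ)/def2-SVP in the gas phase. Beside it stands a barrier of 17.3 kcal/mol in electronic energy above the complex of the two partners at ωB97M-V/def2-TZVP//B3LYP-D3(BJ)/def2-SVP in the gas phase.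

Do C1-C3 and S8-C5 change together, or one after the other? Along the path C1-C3 changes before S8-C5. Bond by bond, C1-C3 reaches half of its change at 36% of the stretch of the path in which the bonds change, and S8-C5 reaches half of its change at 54% of that stretch.

How many stages does the path have? The path runs in one stage.

Then S8-C5 and C1-C3 again: at 99% of the stretch of the path in which the bonds change the electronic energy at B3LYP-D3(BJ)/def2-SVP in the gas phase is 23.7 kcal/mol below the complex of the two partners, with C1-C3 at 1.53 Å (bond order 0.98), S8-C5 at 2.08 Å (0.82). At 99% of that stretch the path is not yet at its end: the energy there lies 5.4 kcal/mol above the minimum at the product end of the path. The whole step carries a -29.1 kcal/mol reaction energy in electronic energy between the minima at the two ends of the path at B3LYP-D3(BJ)/def2-SVP in the gas phase. This step's reaction energy is better taken from ωB97M-V/def2-TZVP, which on the same geometries gives -38.1 kcal/mol.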